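Bonds to keep straight in `COC(=O)[c:7]1nc[cH:6][n:3][n:9]1.CO[C:5]#[CH:8]>>COC(=O)[c:7]1nc[cH:6][c:5](OC)[cH:8]1.[N:3]#[N:9]`: C7-C8 and C6-C5 form, C7-N9 and N3-C6 break. Reading the left side off the drawing: a six-membered ring with three nitrogens, N3 and N9 next to each other, the ester group on C7. The partner is an alkyne, with the methoxy group on C5 and a hydrogen on C8. On the right side the six-membered ring has one nitrogen, C8 and C5 now stand between C7 and C6, and N3 and N9 have left as dinitrogen.

As drawn, from left to right, this step is a Diels-Alder reaction of a triazine or pyridazine with an alkyne in which dinitrogen leaves in the same kinetic step. From the saddle point the path followed at this level leads down to the aromatic ring and dinitrogen and passes the bicyclic adduct's geometry without stopping at a minimum.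

Note for later me: the saddle point and the minima on both sides were optimised at B3LYP-D3(BJ)/def2-SVP, and each further level is a single point on those same structures. Open questions: how high is the barrier at the geometry's own level, how far from that number does each other level land, and what reaction energy does each level give?

Convention for these notes: unless the sentence names something else, read every energy as electronic energy at B3LYP-D3(BJ)/def2-SVP in the gas phase and every barrier as measured from the separated molecules.

Start at the geometry's own level, where the step carries a barrier of 16.6 kcal/mol at B3LYP-D3(BJ)/def2-SVP in the gas phase, in electronic energy, above the separated molecules. For the whole step, from the two reactants to `COC(=O)c1cc(OC)ccn1` and `N#N`, the calculation puts a reaction energy of -116.0 kcal/mol at B3LYP-D3(BJ)/def2-SVP in the gas phase, in electronic energy, between the separate, relaxed molecules of the two sides.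

Now keep the functional and swap the basis set. This single point gives a barrier of 15.2 kcal/mol at B3LYP-D3(BJ)/6-31G(d)//B3LYP-D3(BJ)/def2-SVP in the gas phase, in electronic energy, above the separated molecules. With B3LYP-D3(BJ)/def2-SVP as the reference, B3LYP-D3(BJ)/6-31G(d)//B3LYP-D3(BJ)/def2-SVP gives a barrier, counted from the separated molecules, that is 1.4 kcal/mol lower, in electronic energy in the gas phase. The whole step comes out with a reaction energy of -116.9 kcal/mol at B3LYP-D3(BJ)/6-31G(d)//B3LYP-D3(BJ)/def2-SVP in the gas phase, in electronic energy, between the separate, relaxed molecules of the two sides.

Next comes another functional, taken on two basis sets, one after the other. The first single point shares its basis set with the geometry's own level and yields a barrier of 13.7 kcal/mol at PBE0-D3(BJ)/def2-SVP//B3LYP-D3(BJ)/def2-SVP in the gas phase, in electronic energy, above the separated molecules. With B3LYP-D3(BJ)/def2-SVP as the reference, PBE0-D3(BJ)/def2-SVP//B3LYP-D3(BJ)/def2-SVP gives a barrier, counted from the separated molecules, that is 2.9 kcal/mol lower, in electronic energy in the gas phase. For the whole step there is a reaction energy of -117.6 kcal/mol at PBE0-D3(BJ)/def2-SVP//B3LYP-D3(BJ)/def2-SVP in the gas phase, in electronic energy, between the separate, relaxed molecules of the two sides.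

Same functional, other basis set: the second single point yields a barrier of 16.1 kcal/mol at PBE0-D3(BJ)/def2-TZVP//B3LYP-D3(BJ)/def2-SVP in the gas phase, in electronic energy, above the separated molecules. With B3LYP-D3(BJ)/def2-SVP as the reference, PBE0-D3(BJ)/def2-TZVP//B3LYP-D3(BJ)/def2-SVP moves the barrier, counted from the separated molecules, by no more than 0.5 kcal/mol, in electronic energy in the gas phase: the two values count as about the same. The reactants and products of the step are then separated by a reaction energy of -116.5 kcal/mol at PBE0-D3(BJ)/def2-TZVP//B3LYP-D3(BJ)/def2-SVP in the gas phase, in electronic energy, between the separate, relaxed molecules of the two sides.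

Two further functionals remain, each with its own entry to write down. The first of these has a basis set of its own in this series, and the calculation finds a barrier of 18.9 kcal/mol at M06-2X/6-311+G(d,p)//B3LYP-D3(BJ)/def2-SVP in the gas phase, in electronic energy, above the separated molecules. With B3LYP-D3(BJ)/def2-SVP as the reference, M06-2X/6-311+G(d,p)//B3LYP-D3(BJ)/def2-SVP gives a barrier, counted from the separated molecules, that is 2.3 kcal/mol higher, in electronic energy in the gas phase. Its figure for the whole step is a reaction energy of -117.2 kcal/mol at M06-2X/6-311+G(d,p)//B3LYP-D3(BJ)/def2-SVP in the gas phase, in electronic energy, between the separate, relaxed molecules of the two sides.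

The last one goes back to the basis set of the geometry's own level, and here the step carries a barrier of 20.4 kcal/mol at ωB97X-D/def2-SVP//B3LYP-D3(BJ)/def2-SVP in the gas phase, in electronic energy, above the separated molecules. With B3LYP-D3(BJ)/def2-SVP as the reference, ωB97X-D/def2-SVP//B3LYP-D3(BJ)/def2-SVP gives a barrier, counted from the separated molecules, that is 3.8 kcal/mol higher, in electronic energy in the gas phase. Last entry for the whole step: a reaction energy of -117.9 kcal/mol at ωB97X-D/def2-SVP//B3LYP-D3(BJ)/def2-SVP in the gas phase, in electronic energy, between the separate, relaxed molecules of the two sides.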